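The bonds to break in `COC(=O)[C@@H]1[C@@H](OC)[C@H:1]2[CH:5]=[CH:3][C@@H:9]1[C:2](=O)[O:7]2>>O=[C:2]=[O:7].COC(=O)[C@@H]1[C@@H](OC)[CH:1]=[CH:5][CH:3]=[CH:9]1` are C9-C2 and C1-O7, and no new bond forms between atoms that were apart. As drawn, from left to right, this step is a retro-Diels-Alder loss of carbon dioxide from the bicyclic adduct of a 2-pyrone and an alkene. The left side is one molecule, built on a six-membered carbon ring: C1, C5, C3, C9 and two further ring carbons, neighbours of each other, one bearing a methyl ester group and the other a methoxy group. Each of those two carbons also carries one hydrogen. C1 and C9 are the bridgeheads, each with one hydrogen. C1 is bonded to the ring carbon with the methoxy group, and C9 to the ring carbon with the ester group. One bridge between them is the double bond C3-C5, with C5 on C1 and C3 on C9, and each of these two alkene carbons has one hydrogen. The other bridge is a lactone: C9 is bonded to the carbonyl carbon C2, C2 to the ring oxygen O7, and O7 to C1. C2 carries no hydrogen. The right side is two separate molecules. One is carbon dioxide, made of C2, O7 and the carbonyl oxygen of the lactone, and in it O7-C2 rises to a double bond. The other is the six-membered carbon ring, now free of bridges and holding a diene. C5-C1 rises to a double bond, C9-C3 rises to a double bond, and C3-C5 drops to a single bond. C1 and C9 are the ends of that diene, and C5 and C3 are its inner carbons. Each reaction energy is taken between the separate, relaxed molecules of the two sides; all energies are electronic energies in the gas phase; one set of geometries, optimised at B3LYP-D3(BJ)/def2-SVP, serves both levels. This step's reaction energy is -2.9 kcal/mol at M06-2X/def2-TZVP and -1.4 kcal/mol at ωB97M-V/def2-TZVP; the shift is +1.5 kcal/mol. For this class (384 counted steps), the shift has its median at +1.8 kcal/mol; +1.4 kcal/mol to +2.4 kcal/mol holds eight of ten; this step, one of those counted, lies inside that span. For a further step of this class, its reaction energy at M06-2X/def2-TZVP plus 1.8 kcal/mol stands for the one at ωB97M-V/def2-TZVP, usually to within 0.6 kcal/mol, as far as that span reaches from the median; that margin is on the change of level alone. Applied to this step, the rule turns -2.9 kcal/mol into -1.1 kcal/mol (plus 1.8 kcal/mol), against -1.4 kcal/mol at ωB97M-V/def2-TZVP, 0.3 kcal/mol away, inside the margin.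

How often such an estimate holds was counted on some computed cases of the class; for further cases it may hold less often.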